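The step as drawn is `C[C@@H:1](N)C[C:5](O)=[C:2]=O>>C[C@@:1]1(N)C[C@:5]1(O)[CH:2]=O`. In this step a carbon-carbon bond forms, a carbon-hydrogen bond forms, a carbon-hydrogen bond breaks and a carbon-carbon double bond becomes a single bond; the steps of its class, steps that start from one molecule, taken from a public data set and computed anew, all share this pattern of bonds between the same elements. Membership goes by the changing bonds and by which of them share an atom, not by what else the molecule bears; the largest member has 9 non-hydrogen atoms.

The bonds to make are C2-H1 and C1-C5, and the bond to break is C1-H1. In the same step C5-C2 drops to a single bond. The hydrogen H1 passes from C1 to C2, and C1 takes on C5 as a new partner.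

The starting molecule is an open chain. C1 is a stereocentre bearing a methyl group, an amino group, H1 and a methylene group, and that methylene group links C1 to C5. C5 carries a hydroxyl group and a double bond to C2. C2 carries a double bond to oxygen as well, and C5, C2 and that oxygen make up a ketene unit. C2 bears no hydrogen here.

At the saddle point the reacting atoms C1, H1, C2 and C5 make a ring of four atoms.

The product holds a new three-membered carbon ring, made up of C1, the methylene carbon and C5. C1 now bears the methyl and amino groups as ring substituents. C5, now a second stereocentre, bears the hydroxyl group and C2. C2 is a formyl carbon, holding the former H1 and its double bond to oxygen.

In this class one molecule passes through the saddle point; its barriers here are measured from the minimum at the reactant end of the path, at B3LYP-D3(BJ)/def2-SVP, gas phase, on that level's own geometries and harmonic frequencies. No vibration is ever at rest; what all of them keep at absolute zero is the zero-point energy, and its change enters the barrier. This step's barrier: 24.4 kcal/mol in electronic energy, 22.2 kcal/mol with zero-point energy; the correction is -2.2 kcal/mol. 53 steps counted for the class: a median correction of -3.5 kcal/mol, four in five between -4.1 kcal/mol and -2.7 kcal/mol; this step's correction lies over that range. To estimate a further step of this class, take 3.5 kcal/mol off its electronic barrier and expect to be within 0.8 kcal/mol, as for at least four in five counted steps. Here: 20.9 kcal/mol with the median correction, 22.2 kcal/mol by the calculation: 1.3 kcal/mol apart, outside the margin. B3LYP-D3(BJ)/def2-SVP puts this step's electronic barrier too low: on the same geometries ωB97M-V/def2-TZVP gives 33.3 kcal/mol.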